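Which groups sit on the reacting atoms of `[CH:4]#[N+:3][S-:5].C[C:6](C)=[CH:7]C1CCC1>>C[C:6]1(C)[CH:4]=[N:3][S:5][C@H:7]1C1CCC1`? C4 carries one hydrogen, C6 carries two methyl groups, and C7 carries one hydrogen and a cyclobutyl group.

The step drawn here, read from left to right, is a 1,3-dipolar cycloaddition of a nitrile sulfide to an alkene.

What are the two molecules on the left? The first is a chain of three heavy atoms, C4, N3 and S5, with a triple bond between C4 and N3, a positive formal charge on N3 and a negative formal charge on S5. The second is an alkene with its double bond between C6 and C7.

What is the molecule on the right? The product is one molecule with no formal charges, built on a five-membered ring of three carbons, one nitrogen and one sulfur. Round that ring, C6 is bonded to C4, C4 to N3, N3 to S5, S5 to C7, and C7 to C6.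

Which bonds are new, and which are gone? C4-C6 and S5-C7 are the new bonds, and they close the ring. No pair of atoms bonded on the left is parted on the right. C4-N3 drops to a double bond, and C6-C7 drops to a single bond.

What do the reacting carbons carry on the product side? C6 has four carbon neighbours: two methyl carbons, C4 and C7. C7 is a stereocentre, drawn with one configuration.

Electronic energies in the gas phase are used throughout; by reaction energy is meant the difference between the separate, relaxed molecules of the two sides; the geometries come from B3LYP-D3(BJ)/def2-SVP and stay the same at both levels.

This step's reaction energy is -46.0 kcal/mol at B3LYP-D3(BJ)/def2-SVP and -42.3 kcal/mol at B3LYP-D3(BJ)/def2-TZVP, a shift of +3.7 kcal/mol.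

Over 792 counted steps of this class, the shift has its median at +3.6 kcal/mol; +2.7 kcal/mol to +4.7 kcal/mol holds eight of ten; this step, one of those counted, lies inside that span.

On a further step of the class, the class's rule gives that step's reaction energy at B3LYP-D3(BJ)/def2-TZVP as the one at B3LYP-D3(BJ)/def2-SVP plus 3.6 kcal/mol, allowing 1.1 kcal/mol (how far that span reaches from its median); what the margin covers is the shift's spread among the counted steps, not the error of either level.

Applied to this step, the rule turns -46.0 kcal/mol into -42.4 kcal/mol (plus 3.6 kcal/mol); the calculation at B3LYP-D3(BJ)/def2-TZVP has -42.3 kcal/mol; the two values lie 0.1 kcal/mol apart, inside the margin. B3LYP-D3(BJ)/def2-TZVP puts this step's reaction energy too high: on the same geometries ωB97M-V/def2-TZVP gives -53.3 kcal/mol.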